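The reaction `N/C=[CH:1]\[C:6]([OH:9])=[CH2:4]>>[H]/[O+:9]=[C-:6]\[CH2:4]/[CH:1]=C\N` starts from one open-chain molecule, a diene of four carbons with a hydroxyl group on C6 and an amino group on the unlabelled carbon next to C1.

In this step, as in every member of its class, a carbon-carbon bond forms, a carbon-carbon bond breaks, a carbon-oxygen single bond becomes a double bond and a carbon-carbon double bond becomes a single bond; the members are steps that start from one molecule, all from a public data set and recomputed here. For the class it counts which bonds change and which of them share an atom, nothing else in the molecule; no member has more than 10 non-hydrogen atoms.

In the reactant, C6 holds the hydroxyl oxygen O9 and is joined to C1 by a single bond and to C4 by a double bond. C4 is the methylene end of the chain and bears two hydrogens. C1 bears one hydrogen and is the inner carbon of the second double bond, whose outer carbon carries the amino group. C1-C4 forms and C6-C1 breaks, which transfers the alkenyl unit made up of C1 and the amino-bearing carbon from C6 to C4. C6-C4 drops to a single bond, and C6-O9 rises to a double bond. At the saddle point, C1, C4 and C6 form a three-membered ring, and O9 lies outside it. The product is again a chain of four carbons, now in the sequence C6, C4, C1 and the amino-bearing carbon: C4 is a methylene group between C6 and C1, C6 is bonded to O9 and C4 alone and carries a formal negative charge, and O9 bears its hydrogen and a formal positive charge.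

In this class one molecule passes through the saddle point; level, geometries and harmonic frequencies: B3LYP-D3(BJ)/def2-SVP; an ideal gas, 298.15 K, 1 atm; barriers count from the minimum at the reactant end of the path. The Gibbs free energy of activation is the electronic barrier plus the changes in zero-point energy and thermal enthalpy, plus the entropy term, which is minus the temperature times the change in entropy. This step has an electronic barrier of 69.3 kcal/mol; in free energy it stands at 67.1 kcal/mol: a correction of -2.2 kcal/mol. Among 65 steps of this class the correction runs from -2.2 kcal/mol to -0.6 kcal/mol in four cases of five, with -1.3 kcal/mol as its median; the step told here lies at the lower end of that range. To estimate a further step of this class, take 1.3 kcal/mol off its electronic barrier and expect to be within 0.9 kcal/mol, as for at least four in five counted steps. For this step the median correction gives 68.0 kcal/mol, the computed barrier 67.1 kcal/mol: a gap of 0.9 kcal/mol, inside the margin.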